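Two bonds have to be made in `[CH:7]#[N+:3][CH2-:1].C[C@@H](F)[CH:2]=[O:5]>>C[C@@H](F)[C@H:2]1[CH:7]=[N:3][CH2:1][O:5]1`: C7-C2 and C1-O5. No drawn bond breaks outright, C2-O5 drops to a single bond, and N3-C7 drops from a triple to a double bond. As drawn, from left to right, this step is a 1,3-dipolar cycloaddition of a nitrile ylide to a carbonyl group. Partner A is `[CH:7]#[N+:3][CH2-:1]`, which bears C1, N3 and C7, and partner B is `C[C@@H](F)[CH:2]=[O:5]`, which bears C2 and O5. C7 bears one hydrogen and C1 bears two. C2 carries a hydrogen and, next to the reacting centre, a carbon with a fluorine and a methyl group. The product `C[C@@H](F)[C@H]1C=NCO1` holds a five-membered ring.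

What has to be known? Does anything stand between the two ends of the path, or do both new bonds arise in one passage? The path has a single stage. How long are the new contacts at the saddle point? The optimised structure has lengths of 2.09 Å for C7-C2 and 2.54 Å for C1-O5 at the transition state. For comparison, the ring carries C7-C2 measuring 1.51 Å at the product end of the path and C1-O5 measuring 1.43 Å.

Lengths alone leave a sceptic unsatisfied. Bond orders are Wiberg bond orders in the IAO basis and charges are IAO charges, at B3LYP-D3(BJ)/def2-SVP. How far has each new bond really come? Here the calculation finds a C7-C2 bond order of 0.37 at the transition state and a C1-O5 bond order of 0.15. C7-C2 has made 33% of its change in bond order, and C1-O5 has made 13% of its change in bond order. Along the path C1-O5 lags behind C7-C2. And the bonds that give up order? The same structure has a C2-O5 bond order of 1.61 at the transition state and an N3-C1 bond order of 1.60. N3-C1 is drawn as a single bond on both sides, but it has partial double-bond character in the ylide, so its computed order falls as the ring forms. Where does this point lie between the two ends? The transition state is early.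

Which pair of frontier orbitals lies closer? The gap from the HOMO of partner A to the LUMO of partner B at B3LYP-D3(BJ)/def2-SVP, 4.5 eV, is smaller than the gap from the HOMO of partner B to the LUMO of partner A at B3LYP-D3(BJ)/def2-SVP, 6.9 eV. Does charge pass from C7 towards O5? The path opens with a charge of -0.19 e on C7 at the reactant end of the path beside a charge of -0.41 e on O5. Next come a charge of -0.07 e on C7 at the transition state and a charge of -0.51 e on O5.

Energies remain to be asked about. What follows is electronic energy at ωB97M-V/def2-TZVP on geometries from B3LYP-D3(BJ)/def2-SVP in the gas phase, with each barrier counted from the complex of the two partners, wherever nothing else is named. What does it cost to bend each partner into shape? The electronic distortion energy of partner A at B3LYP-D3(BJ)/def2-SVP in the gas phase, 8.2 kcal/mol, is larger than that of partner B, 6.9 kcal/mol. Against that cost stands an electronic interaction energy of -19.7 kcal/mol between the two distorted partners at the transition state at B3LYP-D3(BJ)/def2-SVP in the gas phase. How high is the barrier, then? The climb comes out as a 2.8 kcal/mol barrier at ωB97M-V/def2-TZVP//B3LYP-D3(BJ)/def2-SVP in the gas phase, in electronic energy, above the complex of the two partners. And where does the step end? The calculation puts its end at a -58.4 kcal/mol reaction energy at ωB97M-V/def2-TZVP//B3LYP-D3(BJ)/def2-SVP in the gas phase, in electronic energy, between the minima at the two ends of the path.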